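What can be read off the drawing before any number is asked for? The reactant `C[CH2:3][C:7](=O)[C@@H:5](N)[CH:6]=O` is a chain in which C5 sits between two carbonyl carbons. C5 bears the amino group and a hydrogen. On one side stands the ketone carbon C7, which carries the methylene carbon C3 of an ethyl group. On the other side stands the aldehyde carbon C6 with its own hydrogen and oxygen. The products are `N[CH:5]=[C:7]=O` and `C[CH2:3][CH:6]=O`. To get there, C3-C6 forms, C3-C7 breaks and C5-C6 breaks. The four carbons C3, C7, C5 and C6 make up the ring of four atoms at the transition state.

What would one say of this from the structures alone? The forecaster reasoned that a saturated carbon passing through so tight a ring should be costly. It reasoned that the migrating carbon would be partly bonded to two centres with poor overlap while a further carbon-carbon bond is cut. The amino group and the two carbonyl oxygens were expected to trim the cost only. On timing, the forecaster expected the migration to come first, with C3-C6 growing as C3-C7 lengthens, and it expected C5-C6 to let go only afterwards. The descent was therefore expected to show a distinct second phase, so that the path would run in two stages. The forecaster thought the transition state should sit midway along the path.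

Before any of this can be tested, the conventions have to be fixed. For the energies, the level is B3LYP-D3(BJ)/def2-SVP in the gas phase and the energies are given in electronic energy, unless something else is named; a barrier is counted from the minimum at the reactant end of the path. For the bonding, the charges are IAO charges and the bond orders are of Wiberg's kind, in the IAO basis.

The first thing to know is where the top of the path lies among the bond changes. On that point, the transition state comes at 48% of the stretch of the path in which the bonds change. What do the three bonds of the ring look like just past it? There the ethyl carbon stands between its old and its new partner: at 51% of the stretch of the path in which the bonds change the electronic energy at B3LYP-D3(BJ)/def2-SVP in the gas phase is 82.1 kcal/mol above the minimum at the reactant end of the path, with C3-C6 at 1.85 Å (bond order 0.65), C5-C6 at 1.67 Å (0.69), C3-C7 at 2.28 Å (0.18). The blind forecast that the transition state would be central holds: judged by how far the bond changes have come, the transition state is central.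

How high is the top itself? The calculation finds an 82.4 kcal/mol barrier in electronic energy above the minimum at the reactant end of the path at B3LYP-D3(BJ)/def2-SVP in the gas phase. Does a second functional on the same geometry say something else? Its answer is an 83.3 kcal/mol barrier in electronic energy above the minimum at the reactant end of the path at ωB97M-V/def2-TZVP//B3LYP-D3(BJ)/def2-SVP in the gas phase. As to the height, the blind forecast of 68.0 kcal/mol for the barrier in electronic energy above the minimum at the reactant end of the path at B3LYP-D3(BJ)/def2-SVP in the gas phase lies 14.4 kcal/mol under the calculated value.

Next comes the question of sequence, which needs a marker for each bond. For the new bond, C3-C6 reaches half of its change at 44% of the stretch of the path in which the bonds change. For the bond between C5 and the aldehyde carbon, C5-C6 reaches half of its change at 67% of that stretch. Concerning these two, the blind forecast that C3-C6 would change before C5-C6 along the path holds: along the path C5-C6 lags behind C3-C6. The bond that the ethyl group gives up has its own statement: along the path C3-C7 changes before C5-C6.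

What remains to look at is the far end of the stretch, where the two fragments are to be told apart by the bond that once joined C5 to C6. In the calculation, at 99% of the stretch of the path in which the bonds change the electronic energy at B3LYP-D3(BJ)/def2-SVP in the gas phase is 44.4 kcal/mol above the minimum at the reactant end of the path, with C3-C6 at 1.54 Å (bond order 0.98), C5-C6 at 2.32 Å (0.11), C3-C7 at 2.76 Å (0.01). On the form of the whole path, the blind forecast that the path would run in two stages does not hold: the path runs in one stage.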